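On the board we have `CC(=O)[C:4]1=[CH:1][CH2:3][C:2](=[O:7])[CH2:8]1`. Let us read it slowly. C4 carries the acetyl group and is double bonded to C1. C2 carries O7 as the ring carbonyl, and its two ring neighbours are the methylene carbons C3 and C8. C3 sits next to C1, and C8 sits next to C4. The whole ring has five atoms.

Now we look at the product side, where we find `[CH2:3]=[CH:1][C:4](=[CH2:8])C(C)=O` and `[C-:2]#[O+:7]`. Two bonds break, C3-C2 and C8-C2, and the atoms C2 and O7 leave as carbon monoxide. C3-C1 and C4-C8 each rise to a double bond. C1-C4 drops to a single bond. The carbon-oxygen bond ends as the triple bond of carbon monoxide, and the four remaining carbons form a diene that still carries the acetyl group on C4.

What should we make of this from the structures alone? The forecaster reasoned that both bonds to C2 would be lost in a single concerted event through one transition state. It reasoned that the ring substitution would still make the two bonds differ. Stretching C3-C2 would leave an allylic system over C3, C1 and C4, with density on the end that bears the acetyl group. The forecaster thought that the carbonyl could delocalize that density. Stretching C8-C2 would put the acetyl group on the central carbon of the allylic system, where it would give no stabilization. The forecaster concluded that C3-C2 would change before C8-C2 within the same stage. The forecaster argued that the ring would have to open two strong carbon-carbon bonds while the new triple bond would be only partly developed at the saddle. It expected only mild stabilization from the acetyl group and guessed a barrier from these two considerations. The forecaster reasoned that the extrusion would be uphill in electronic energy, so the transition state should be central.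

Now we walk along the path, from the ring to the fragments, and we need our conventions on the board. Barriers are counted from the minimum at the reactant end of the path; unless something else is named they are given in electronic energy, in the gas phase, at B3LYP-D3(BJ)/def2-SVP. Also, bond orders are Wiberg bond orders in the IAO basis. The atom to watch is C2, with its two bonds into the ring. On the computed path, 26% into the stretch of the path in which the bonds change, the electronic energy at B3LYP-D3(BJ)/def2-SVP in the gas phase stands at 36.7 kcal/mol above the minimum at the reactant end of the path; C3-C2 is 1.96 Å long (bond order 0.67), C8-C2 is 1.71 Å long (0.82).

Where is the top of the climb? In the calculation, the transition state lies at 52% of the stretch of the path in which the bonds change. The saddle point stands at a barrier of 51.2 kcal/mol in electronic energy above the minimum at the reactant end of the path at B3LYP-D3(BJ)/def2-SVP in the gas phase. Beside it we write a barrier of 53.4 kcal/mol in electronic energy above the minimum at the reactant end of the path at ωB97M-V/def2-TZVP//B3LYP-D3(BJ)/def2-SVP in the gas phase. The blind forecast of 48.0 kcal/mol for the barrier in electronic energy above the minimum at the reactant end of the path at B3LYP-D3(BJ)/def2-SVP in the gas phase lies 3.2 kcal/mol under the calculated value. On the location of the saddle, the blind forecast that the transition state would be central holds: judged by how far the bond changes have come, the transition state is central.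

Let us keep our eyes on C2 as carbon monoxide departs from the four carbons of the diene. On the product side of the saddle, 74% into the stretch of the path in which the bonds change, the electronic energy at B3LYP-D3(BJ)/def2-SVP in the gas phase stands at 44.7 kcal/mol above the minimum at the reactant end of the path; C3-C2 is 2.47 Å long (bond order 0.13), C8-C2 is 2.32 Å long (0.18).

How many stages do we count on this path? The blind forecast that the path would run in one stage holds: along the path the bonds change in one stage. And do C3-C2 and C8-C2 change together or one after the other? The forecast that C3-C2 would change before C8-C2 along the path has the numbers leaning its way: they put C3-C2 ahead, though not by enough on every measure for a firm call.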